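Let us start with what is drawn on the board. The diene is `Cl[c:8]1[cH:5][cH:1][cH:7]o1`, a five-membered ring with one oxygen; C8 carries a chlorine, C7 carries a hydrogen, and both are joined to the ring oxygen. The other partner is `O=C1[CH:9]=[CH:2]C(=O)C(Cl)=C1`, a six-membered ring with two carbonyl groups. C2 and C9 each sit next to one of these carbonyl carbons and each bear a hydrogen, while the chlorine stands on the other double bond of that ring. Two bonds form, C8-C9 and C7-C2, and the oxygen ends as a bridge in `O=C1C(Cl)=CC(=O)[C@H]2[C@@H]1[C@@H]1C=C[C@@]2(Cl)O1`. The reacting atoms make a ring of six at the saddle point, and the arrangement is exo.

What would one say from the structures alone? The forecaster reasoned that two carbonyl groups and the remote chlorine make C2 and C9 electrophilic. It reasoned that the furan ring must give up its cyclic stabilisation on the way, and that the chlorine at C8 takes away some of its electron richness. A ready dienophile meeting a reluctant diene should therefore give a barrier of middling height. For the reaction energy the forecaster argued that turning two pi bonds into two sigma bonds pays, but that the lost stabilisation and the oxygen bridge would eat into the gain.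

Now we need an energy, and with it a convention: barriers are counted from the separated molecules; unless something else is named they are given in electronic energy, in the gas phase, at ωB97M-V/def2-TZVP//B3LYP-D3(BJ)/def2-SVP. For our saddle point the calculation gives a barrier in electronic energy above the separated molecules at ωB97M-V/def2-TZVP//B3LYP-D3(BJ)/def2-SVP in the gas phase that comes to 15.4 kcal/mol. The blind forecast of 17.0 kcal/mol for the barrier in electronic energy above the separated molecules at ωB97M-V/def2-TZVP//B3LYP-D3(BJ)/def2-SVP in the gas phase lies 1.6 kcal/mol over the calculated value and counts as a hit. On the product side we have a -13.1 kcal/mol reaction energy in electronic energy between the separate, relaxed molecules of the two sides at ωB97M-V/def2-TZVP//B3LYP-D3(BJ)/def2-SVP in the gas phase. As for that energy, the blind forecast of -14.0 kcal/mol for the reaction energy in electronic energy between the separate, relaxed molecules of the two sides at ωB97M-V/def2-TZVP//B3LYP-D3(BJ)/def2-SVP in the gas phase lies 0.9 kcal/mol under the calculated value and counts as a hit.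

From where do we count? The two partners form a complex, and with it as the zero we find a barrier in electronic energy above the complex of the two partners at ωB97M-V/def2-TZVP//B3LYP-D3(BJ)/def2-SVP in the gas phase that comes to 22.2 kcal/mol. At the geometry's own level, counted from the complex of the two partners the barrier in electronic energy at B3LYP-D3(BJ)/def2-SVP in the gas phase is 9.2 kcal/mol higher than counted from the separated molecules. One caution: in a basis of this size each partner borrows the other's basis functions once the two are close, which lowers the complex and the transition state by a few kcal/mol against the separated molecules (basis-set superposition).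

Next we keep the geometries and change the level: on the geometries optimised at B3LYP-D3(BJ)/def2-SVP, the saddle point's and those of the minima on both sides, the barrier in electronic energy above the separated molecules in the gas phase comes to 12.3 kcal/mol at B3LYP-D3(BJ)/def2-SVP, 16.5 kcal/mol at B3LYP-D3(BJ)/def2-TZVP, 11.7 kcal/mol at PBE0-D3(BJ)/def2-TZVP, 18.8 kcal/mol at ωB97X-D/def2-TZVP and 15.4 kcal/mol at ωB97M-V/def2-TZVP. Against the geometry's own level, in electronic energy in the gas phase, the change from B3LYP-D3(BJ)/def2-SVP to B3LYP-D3(BJ)/def2-TZVP//B3LYP-D3(BJ)/def2-SVP raises the barrier, counted from the separated molecules, by 4.3 kcal/mol. With the second functional, in electronic energy in the gas phase, the change from B3LYP-D3(BJ)/def2-SVP to PBE0-D3(BJ)/def2-TZVP//B3LYP-D3(BJ)/def2-SVP moves the barrier, counted from the separated molecules, by 0.6 kcal/mol, which counts as about the same. And with the third, in electronic energy in the gas phase, the change from B3LYP-D3(BJ)/def2-SVP to ωB97X-D/def2-TZVP//B3LYP-D3(BJ)/def2-SVP raises the barrier, counted from the separated molecules, by 6.5 kcal/mol.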